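`C[N+:5](=[CH2:2])[CH-:6]/[CH:9]=[CH:8]/C>>C[N:5]1[CH2:2][C@@H:8](C)[CH:9]=[CH:6]1`

`C/[CH:8]=[CH:9]/[CH-:6][N+:5](c1ccc(C#N)cc1)=[CH2:2]>>C[C@H:8]1[CH2:2][N:5](c2ccc(C#N)cc2)[CH:6]=[CH:9]1`

Read from left to right, both reactions drawn here are of one class: each is a 1,5-electrocyclisation of a C-vinyl azomethine ylide.

One group is changed between the two drawings: N5 carries a methyl group in the methyl member and a 4-cyanophenyl group in the 4-cyanophenyl member. The 4-cyanophenyl group is a benzene ring with the cyano group para to N5. Everything else is common to the two.

Each reactant is an open chain with a formal plus charge on N5. N5 is double-bonded to the methylene carbon C2 and single-bonded to C6, which has a formal minus charge. C6 is joined to C9, C9 is double-bonded to C8, and C8 carries a methyl group of its own, separate from the group on N5.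

The one new bond is C2-C8, which closes the ring; no bond breaks. N5-C2 drops to a single bond, C9-C8 drops to a single bond, and C6-C9 rises to a double bond.

The changed group stands directly on N5, which is bonded to C2, one end of the new bond.

Each product is a neutral five-membered ring of N5, C2, C8, C9 and C6, with the varied group still on N5 and the methyl group on the stereocentre C8.

Either member's barrier starts from the reactant at its lowest located minimum; both media use one set of geometries, optimised in the gas phase; the numbers compared are electronic energies at B3LYP-D3(BJ)/def2-SVP; a gap is called only where it is larger than 1.0 kcal/mol.

In the gas phase the calculation gives 11.5 kcal/mol for the methyl member and 8.4 kcal/mol for the 4-cyanophenyl member: the 4-cyanophenyl member has the lower barrier, by 3.1 kcal/mol.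

The methyl member's barrier stands at 11.8 kcal/mol and the 4-cyanophenyl member's at 8.3 kcal/mol in a conductor-like polarizable continuum model of toluene; the gap is 3.5 kcal/mol, and the lower barrier is the 4-cyanophenyl member's.

From the gas phase to the conductor-like model of toluene the methyl member's barrier moves by +0.3 kcal/mol and the 4-cyanophenyl member's by -0.1 kcal/mol; the gap, the 4-cyanophenyl member's barrier less the methyl member's, goes from -3.1 kcal/mol to -3.5 kcal/mol: a move of 0.4 kcal/mol.

Taking the counted pairs of the class together, 141 pairs of 99 reactions, by size, the median move is 0.2 kcal/mol for a barrier and 0.2 kcal/mol for a gap, and eight gaps of ten move by 0.5 kcal/mol or less; of the 72 pairs whose gap is called in the gas phase, the order in the conductor-like model of toluene is the same in 62, the reverse in none and too close to call in 10; this pair is among those counted.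

Should a further pair of this class come up, the gap in the conductor-like model of toluene is estimated as the gap in the gas phase, plus or minus 0.5 kcal/mol in eight cases of ten; a single barrier moves no further here than a gap: 0.2 kcal/mol in the median against 0.2 kcal/mol; the 0.5 kcal/mol comes from the spread of the gaps' moves and says nothing of the error of the continuum model.

Here the gap moves by 0.4 kcal/mol, which is within the allowance of 0.5 kcal/mol; the order of the two holds, with the 4-cyanophenyl member the lower in the gas phase as in the conductor-like model of toluene.

How often such an estimate holds was counted on some computed cases of the class; for further cases it may hold less often.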